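`COc1ccc([C@H:8]([CH:7]=[CH2:2])[S:1][C:3]#[N:5])cc1>>COc1ccc(/[CH:8]=[CH:7]/[CH2:2][N:5]=[C:3]=[S:1])cc1`

`C1CCC([C@@H:8]([CH:7]=[CH2:2])[S:1][C:3]#[N:5])C1>>C1CCC(/[CH:8]=[CH:7]/[CH2:2][N:5]=[C:3]=[S:1])C1`

The two reactions drawn here belong to one class: read from left to right, each is a [3,3]-sigmatropic rearrangement of an allylic cyanate or thiocyanate to an isocyanate or isothiocyanate.

The single change between the two structures is the group on C8: the 4-methoxyphenyl member carries there a benzene ring with a methoxy group para to C8, and the cyclopentyl member carries a saturated ring of five carbon atoms. The rest of each reactant is the same. C8 bears one hydrogen, the varied group, S1 and C7; C7 is joined by a double bond to the terminal carbon C2; and S1 is bonded to C3, which is joined by a triple bond to N5. In both members the bond N5-C2 forms and S1-C8 breaks in the same step, and the reacting atoms S1, C3, N5, C2, C7 and C8 form a ring of six atoms at the transition state. C7-C2 drops to a single bond, and C8-C7 rises to a double bond. C3-S1 rises to a double bond, and N5-C3 drops to a double bond. The varied group stands directly on C8, an atom that loses a bond. Each product has N5 on C2 and a trans double bond between C7 and C8, with the varied group on C8.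

Both levels use one set of geometries, optimised at B3LYP-D3(BJ)/def2-SVP; the barriers are given in electronic energy, in the gas phase; at 1.0 kcal/mol or less a gap counts as too close to call; the zero of both barriers is the reactant at its lowest located minimum. For the 4-methoxyphenyl member the barrier at B3LYP-D3(BJ)/def2-SVP is 11.0 kcal/mol, for the cyclopentyl member it is 16.3 kcal/mol; the 4-methoxyphenyl member's is the lower by 5.3 kcal/mol. At ωB97M-V/def2-TZVP the calculation gives 21.9 kcal/mol for the 4-methoxyphenyl member and 24.8 kcal/mol for the cyclopentyl member: the 4-methoxyphenyl member has the lower barrier, by 2.9 kcal/mol. From B3LYP-D3(BJ)/def2-SVP to ωB97M-V/def2-TZVP the 4-methoxyphenyl member's barrier moves by +10.9 kcal/mol and the cyclopentyl member's by +8.5 kcal/mol; the gap between the two, counted as the cyclopentyl member's barrier less the 4-methoxyphenyl member's, changes from +5.3 kcal/mol to +2.9 kcal/mol, by 2.4 kcal/mol. Taking the counted pairs of the class together, 206 pairs of 148 reactions, by size, the median move is 5.0 kcal/mol for a barrier and 0.7 kcal/mol for a gap, and eight gaps of ten move by 1.5 kcal/mol or less; the order that is called at B3LYP-D3(BJ)/def2-SVP, in 141 pairs, stands at ωB97M-V/def2-TZVP in 126, is turned round in none and is too close to call in 15; the count takes in this pair too. With a further pair of the class in view, the gap at ωB97M-V/def2-TZVP is estimated as the gap at B3LYP-D3(BJ)/def2-SVP, plus or minus 1.5 kcal/mol in eight cases of ten; the barriers themselves move at least twice as far: 5.0 kcal/mol in the median against 0.7 kcal/mol; the 1.5 kcal/mol comes from the spread of the gaps' moves and says nothing of the error of either level. Worked on this pair: a move of 2.4 kcal/mol, beyond the allowance of 1.5 kcal/mol; the pair's order holds: the 4-methoxyphenyl member has the lower barrier at B3LYP-D3(BJ)/def2-SVP and at ωB97M-V/def2-TZVP.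

How often such an estimate holds was counted on some computed cases of the class; for further cases it may hold less often.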